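Which bonds change when this peracid meets this alkene, and what barrier stands in the way?

Let us start from the drawing: `COC(OC)[CH:5]=[CH2:9].C[C:10](=[O:8])[O:4][OH:6]>>COC(OC)[C@@H:5]1[CH2:9][O:6]1.C[C:10]([OH:8])=[O:4]`. The step drawn here, read from left to right, is an epoxidation of an alkene by a peracid (the Prilezhaev reaction).

Take the alkene `[CH2:9]=[CH:5]C(OC)OC` first. Its double bond joins C5 and C9. C9 is a terminal methylene end, bearing two hydrogens and nothing else. C5 bears one hydrogen and one carbon substituent. That neighbouring carbon holds two methoxy groups and a hydrogen of its own, and none of its bonds changes in this step.

Now the peracid `C[C:10](=[O:8])[O:4][OH:6]`. Its chain runs from a methyl group to the carbonyl carbon C10, which carries the double-bonded O8, and then on through O4 and O6 to H6. O4 and O6 are joined by a single bond, and O6 is the outer oxygen of the pair, bearing H6.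

Follow O6 through the step. On the left it is bonded to O4 and H6. O6-O4 breaks and O6-H6 breaks. C9-O6 forms and C5-O6 forms, and C9-C5 drops to a single bond.

Then look at the other end of the peracid. H6 passes to the carbonyl oxygen: H6-O8 forms as a new bond. C10-O8 drops to a single bond, and O4-C10 rises to a double bond. As drawn, all of this belongs to the same step.

What is new in `COC(OC)[C@@H:5]1[CH2:9][O:6]1` is a three-membered ring of C5, C9 and O6, with C5 drawn as a stereocentre of one configuration. What remains of the peracid is the carboxylic acid `CC(=O)O`.

In this class two molecules meet at the saddle point; level, geometries and harmonic frequencies: B3LYP-D3(BJ)/def2-SVP; ideal gases, 298.15 K, 1 atm each; barriers count from the separated molecules. From electronic to Gibbs free energy a barrier adds three changes: zero-point energy, thermal enthalpy, and entropy times minus the temperature. 14.1 kcal/mol in electronic energy, 24.3 kcal/mol in free energy: a correction of +10.2 kcal/mol. The entropy term alone comes to +10.5 kcal/mol: at the saddle point two molecules move as one unit, and free motion has turned into vibration. 177 reactions counted for the class: a median correction of +10.8 kcal/mol, four in five between +10.2 kcal/mol and +11.8 kcal/mol; here it lies at the lower end of that range. For a further reaction of the class: its electronic barrier plus 10.8 kcal/mol, margin 1.0 kcal/mol: enough in at least four of five counted reactions. Here: 14.1 kcal/mol plus 10.8 kcal/mol makes 24.9 kcal/mol, against 24.3 kcal/mol computed: 0.6 kcal/mol apart, inside the margin.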